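In `C#[C:4][C:3](=O)O.N[CH:7]=[O:8]>>C#[C:4][CH:7](N)[O:8][C:3](=O)O`, a carboxyl group stands directly on the alkyne carbon C4, and the carbonyl carbon C7 bears a hydrogen and an amino group. In this step, as in every member of its class, a carbon-carbon bond forms, a carbon-oxygen bond forms, a carbon-carbon bond breaks and a carbon-oxygen double bond becomes a single bond; the members are steps that start from two molecules, all from a public data set and recomputed here. In the steps of one class the same bonds change and the same ones share an atom; the members have at most 10 non-hydrogen atoms.

What are the two molecules? One is propiolic acid, a terminal alkyne; its carboxyl carbon C3 carries a carbonyl oxygen and a hydroxyl group. The other is formamide, with C7 double-bonded to O8.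

Which bonds change? C3-C4 breaks, C4-C7 forms, C3-O8 forms, and C7-O8 drops to a single bond. At the saddle point the reacting atoms C3, C4, C7 and O8 form a ring of four atoms.

What is new in the product? C7 is now a saturated carbon that bears an ethynyl group through C4, beside its hydrogen, its amino group and O8. O8 now links C7 to C3, and C3 bears three oxygens, which makes the product a half ester of carbonic acid.

Geometries from B3LYP-D3(BJ)/def2-SVP; on them electronic energies in the gas phase, barriers from the separated molecules.

At B3LYP/def2-SVP this step's barrier is 67.1 kcal/mol, at B3LYP-D3(BJ)/def2-SVP 62.5 kcal/mol: a move by -4.6 kcal/mol. The 73 steps of its class computed alike show -5.4 kcal/mol in the median for that change, eight of ten between -7.3 kcal/mol and -4.3 kcal/mol: this step lies inside that span. The barrier at B3LYP-D3(BJ)/def2-SVP of a next step computed alike is estimated by its barrier at B3LYP/def2-SVP with the class's median added, give or take 1.9 kcal/mol: eight of ten or more of the counted steps lay inside. Left as it stands, this step's 67.1 kcal/mol at B3LYP/def2-SVP lies 4.6 kcal/mol from its barrier at B3LYP-D3(BJ)/def2-SVP; once the median is added the distance is 0.8 kcal/mol (the sum: 61.7 kcal/mol): within the allowance. This step is itself among the 73 steps counted.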